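Let me read the drawing before anything else. `C=[C:1]([NH2:9])[CH2:4][C:6]#N>>C=[C:1]=[CH2:4].N#[C:6][NH2:9]`

C1 carries the amino group and, through a double bond, a terminal methylene. Next to C1 sits C4, a methylene group, and C4 carries C6, the carbon of the cyano group. On the right I find two molecules: a chain of three carbons with two double bonds, and a cyano group with the amino nitrogen now on its carbon. So the amino group has to pass from C1 to C6.

I write down the bonds. N9-C6 forms. C4-C6 breaks. C1-N9 breaks. C4-C1 rises to a double bond. At the saddle point the reacting atoms C1, C4, C6 and N9 form a ring of four atoms.

The saddle point and the minima on both sides were optimised at B3LYP-D3(BJ)/def2-SVP. Every other level is a single point on those geometries. Two questions are open. What does going to another level do to the barrier? How high is the barrier at each level?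

One convention before any number: energies are given in electronic energy at B3LYP-D3(BJ)/def2-SVP in the gas phase, unless something else is named, and a barrier is counted from the minimum at the reactant end of the path.

I take the shifts one level at a time. I start with B3LYP/def2-SVP, which keeps the basis set. For this step, in electronic energy in the gas phase, the change from B3LYP-D3(BJ)/def2-SVP to B3LYP/def2-SVP//B3LYP-D3(BJ)/def2-SVP moves the barrier, counted from the minimum at the reactant end of the path, by 0.1 kcal/mol, which counts as about the same. Now I go to M06-2X/def2-TZVP. Here, in electronic energy in the gas phase, the change from B3LYP-D3(BJ)/def2-SVP to M06-2X/def2-TZVP//B3LYP-D3(BJ)/def2-SVP raises the barrier, counted from the minimum at the reactant end of the path, by 7.3 kcal/mol. Then I take ωB97M-V/def2-TZVP. For this one, in electronic energy in the gas phase, the change from B3LYP-D3(BJ)/def2-SVP to ωB97M-V/def2-TZVP//B3LYP-D3(BJ)/def2-SVP raises the barrier, counted from the minimum at the reactant end of the path, by 6.6 kcal/mol.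

Now the heights themselves, starting at the geometry's own level. In the calculation, on the geometries optimised at B3LYP-D3(BJ)/def2-SVP, the saddle point's and those of the minima on both sides, the barrier in electronic energy above the minimum at the reactant end of the path in the gas phase comes to 92.0 kcal/mol at B3LYP-D3(BJ)/def2-SVP, 92.1 kcal/mol at B3LYP/def2-SVP, 99.3 kcal/mol at M06-2X/def2-TZVP and 98.6 kcal/mol at ωB97M-V/def2-TZVP.

That leaves the two ends of the path, with the same levels in the same order. The step as a whole carries a reaction energy of 35.8 kcal/mol in electronic energy between the minima at the two ends of the path at B3LYP-D3(BJ)/def2-SVP in the gas phase. Beside it stands a reaction energy of 34.5 kcal/mol in electronic energy between the minima at the two ends of the path at B3LYP/def2-SVP//B3LYP-D3(BJ)/def2-SVP in the gas phase. Then come a reaction energy of 36.0 kcal/mol in electronic energy between the minima at the two ends of the path at M06-2X/def2-TZVP//B3LYP-D3(BJ)/def2-SVP in the gas phase and a reaction energy of 36.6 kcal/mol in electronic energy between the minima at the two ends of the path at ωB97M-V/def2-TZVP//B3LYP-D3(BJ)/def2-SVP in the gas phase.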